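Which bonds have to be made and broken in the step `[H]/N=[CH:6]\[N:1](N)/[CH:5]=[N:7]/[H]>>[H]/N=[CH:6]\[NH:7]/[CH:5]=[N:1]/N`, and what does each reacting atom carry on either side of it? A carbon-nitrogen bond forms, a carbon-nitrogen bond breaks, a carbon-nitrogen single bond becomes a double bond and a carbon-nitrogen double bond becomes a single bond: this pattern the step shares with the other members of its class, steps that start from one molecule, all from a public data set, all recomputed at one level. In the steps of one class the same bonds change and the same ones share an atom; the members have at most 9 non-hydrogen atoms. C6-N7 has to be made and N1-C6 has to be broken. The reactant is a single open-chain molecule with N1 as its branch point. N1 carries three single bonds: to C5, to C6 and to the nitrogen of an amino group. C5 and C6 each bear one hydrogen and a double bond to a nitrogen, and that nitrogen bears one hydrogen. At C5 this nitrogen is N7, a reacting atom; at C6 it is an unlabelled nitrogen, outside the bonds that change. The four reacting atoms N1, C5, N7 and C6 form a chain, with C6 and N7 at its two ends. At the saddle point they form a ring of four atoms. C5-N7 drops to a single bond and N1-C5 rises to a double bond. In the product N7 bears C5, C6 and one hydrogen, and N1 bears the amino group and C5 alone. In this class one molecule passes through the saddle point; level, geometries and harmonic frequencies: B3LYP-D3(BJ)/def2-SVP; an ideal gas, 298.15 K, 1 atm; barriers count from the minimum at the reactant end of the path. A Gibbs free energy of activation adds to the electronic barrier the changes in zero-point energy, thermal enthalpy and, times minus the temperature, entropy. In electronic energy the barrier is 51.4 kcal/mol, in free energy 49.0 kcal/mol: this step's correction comes to -2.4 kcal/mol. Counted over 76 of the class's steps, the correction has a median of -1.8 kcal/mol; the middle four fifths reach from -3.2 kcal/mol to -0.7 kcal/mol; the step told here lies inside that range. For a further step of the class: its electronic barrier less 1.8 kcal/mol, margin 1.4 kcal/mol: enough in at least four of five counted steps. Applied here the rule yields 49.6 kcal/mol, the calculation 49.0 kcal/mol; that leaves 0.6 kcal/mol, which is inside the margin.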